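What sits on the reacting atoms? The reaction as drawn is `C/[C:1](=[CH:9]/[C:3](c1ccoc1)=[O:5])[O:8][CH:7]=O>>C[C:1](/[CH:9]=[C:3](/c1ccoc1)[O:5][CH:7]=O)=[O:8]`. On the left, C1 carries a methyl group and O8, and it is double-bonded to C9, which bears one hydrogen. C9 is joined to C3, a ketone carbon, which carries O5 as its carbonyl oxygen and also a furan ring. That ring has five atoms and is joined to C3 through a ring carbon that is not bonded to the ring oxygen.

The step drawn here, read from left to right, is a 1,5-shift of an acyl group between the two oxygens of an enol ester of a 1,3-dicarbonyl compound.

What is the migrating group? In `C/[C:1](=[CH:9]/[C:3](=[O:5])c1ccoc1)[O:8][CH:7]=O`, O8 links C1 to C7, and C7 is a formyl carbon, bearing one hydrogen and a doubly bonded oxygen. The reactant is therefore an enol formate with a ketone carbonyl on the far side of C9. As drawn, C3 and O8 stand cis across the C1-C9 double bond.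

Which bonds change? One bond forms and one breaks: O5-C7 forms, and O8-C7 breaks. C3-C9 rises to a double bond, and C1-O8 rises to a double bond. O5-C3 drops to a single bond, and C9-C1 drops to a single bond. The methyl group, the furan ring, the hydrogen on C9 and the hydrogen and carbonyl oxygen of the formyl group appear in none of these changes.

What is new in the product? In `C[C:1](=[O:8])/[CH:9]=[C:3](\[O:5][CH:7]=O)c1ccoc1`, C1 is a ketone carbon bearing the methyl group and O8, while C3 is an enol carbon bearing the furan ring and O5, and O5 now carries the formyl group. As drawn, O5 and C1 stand cis across the C3-C9 double bond.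

Counted from the reactant at its lowest located minimum: electronic energies, gas phase, geometries from B3LYP-D3(BJ)/def2-SVP throughout. This step's barrier reads 10.2 kcal/mol at B3LYP/def2-SVP and 10.4 kcal/mol at B3LYP-D3(BJ)/def2-SVP, a move by +0.2 kcal/mol. In its class, 160 steps computed alike, the same change comes to -0.1 kcal/mol in the median and to between -1.7 kcal/mol and +0.3 kcal/mol in eight of ten: this step lies inside that span. A small median move, -0.1 kcal/mol: on a next step of this class computed alike allow for 1.6 kcal/mol around the barrier at B3LYP/def2-SVP with the median added: so near the sum came to the barrier at B3LYP-D3(BJ)/def2-SVP in eight of ten or more of these steps. For this step too the sum came within the allowance: 10.1 kcal/mol, 0.3 kcal/mol from its barrier at B3LYP-D3(BJ)/def2-SVP.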